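Reacting atoms, as drawn in `O=C1CC[N+:2](=[CH2:6])[N-:8]1.CCOC(=O)[C:5]#[CH:9]>>CCOC(=O)[C:5]1=[CH:9][CH2:6][N:2]2CCC(=O)[N:8]21`: the ethyl ester group sits on C5, one hydrogen on C9, two hydrogens on C6, and the ring carbonyl carbon stands next to N8. As drawn, from left to right, this step is a 1,3-dipolar cycloaddition of an azomethine imine to an alkyne.

The left-hand molecule is a five-membered ring of N8, N2, two methylene carbons and the carbonyl carbon, with a formal positive charge on N2 and a formal negative charge on N8. C6 lies outside that ring, attached to N2 by a double bond. The other molecule is an alkyne with a triple bond between C5 and C9. On the right stands one neutral molecule with two five-membered rings that share N2 and N8. The new ring holds C5, C9, C6, N2 and N8. Two bonds are new, C6-C9 and N8-C5, both between the two starting molecules. No bond breaks as drawn. C6-N2 drops to a single bond, and C9-C5 is a double bond on the product side. In the product, N8 is bonded to C5, N2 and the carbonyl carbon.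

The two levels differ in how the energy is computed, not in the structures: the geometries are those of B3LYP-D3(BJ)/def2-SVP; by reaction energy is meant the difference between the separate, relaxed molecules of the two sides; the energies are electronic, in the gas phase. This step's reaction energy is -63.7 kcal/mol at B3LYP-D3(BJ)/def2-SVP and -61.4 kcal/mol at ωB97M-V/def2-TZVP: the reaction energy shifts by +2.3 kcal/mol. Within the class, over 137 counted steps, the shift has a median of +1.7 kcal/mol, eight of ten from +0.7 kcal/mol to +2.8 kcal/mol; among those counted, this step lies inside that span. Given a further step of the class, the estimate of the reaction energy at ωB97M-V/def2-TZVP is the value at B3LYP-D3(BJ)/def2-SVP plus 1.7 kcal/mol, with a margin of 1.1 kcal/mol, as far as that span reaches from the median; what the margin covers is the shift's spread among the counted steps, not the error of either level. This step by the rule: -63.7 kcal/mol plus 1.7 kcal/mol comes to -62.0 kcal/mol, against -61.4 kcal/mol at ωB97M-V/def2-TZVP, 0.6 kcal/mol away, inside the margin.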